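Let us start with what the forecaster had on the board: the two drawn structures, the list of bonds that change, the level and the medium. No energy, no distance, no orbital was on view. We write the whole step out as `N#CC[N:5]=[N+:7]=[N-:2].CC(=O)N[C:1](C)=[CH2:9]>>CC(=O)N[C@@:1]1(C)[N:5](CC#N)[N:7]=[N:2][CH2:9]1`. For names, partner A is `N#CC[N:5]=[N+:7]=[N-:2]`, which bears N2, N5 and N7, and partner B is `[CH2:9]=[C:1](C)NC(C)=O`, which bears C1 and C9.

From the drawing alone we can read the following. The three nitrogens N5, N7 and N2 stand in a row, and N5 carries the methylene group that bears the cyano group. In the other molecule C1 carries a methyl group and the acetamido nitrogen, while C9 is a plain methylene end. N5-C1 forms and N2-C9 forms, so a five-membered ring closes, and no bond is broken outright.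

Now the reasoning from the structures. The forecaster reasoned that the acetamido nitrogen pushes electron density into the double bond and makes C9 the nucleophilic end. It reasoned that the cyano group pulls density out of the azide, so that donation should run from the alkene into the azide. The forecaster judged N2 to be the electrophilic end of the azide. The contact of N2 with C9 was therefore expected to be the tighter one at the saddle point, and the contact of N5 with the substituted carbon C1 was expected to be considerably longer. On the energy, the forecaster argued that this pairing of the two molecules should ease the climb relative to a plain alkene, and that the azide should need to bend only modestly. With one contact still long and a product expected to lie well below the reactants, the forecaster concluded that the saddle point should come early on the path.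

We turn to the optimised saddle point, where the reacting atoms make a ring of five. At the substituted carbon we find an N5-C1 distance of 2.29 Å at the transition state. On that contact, the forecast of 2.42 Å for N5-C1 came out 0.13 Å too long, which counts as a hit. At the methylene end the geometry has an N2-C9 distance of 2.05 Å. The forecast of 2.10 Å for N2-C9 came out 0.05 Å too long, which counts as a hit. For scale, the finished ring shows an N5-C1 distance of 1.49 Å at the product end of the path and an N2-C9 distance of 1.47 Å.

Lengths are one measure; electron sharing is another, and here a word on definitions: the bond orders are of Wiberg's kind, in the IAO basis and the charges are IAO charges, at B3LYP-D3(BJ)/def2-SVP. In those terms N5-C1 has covered 26% of the way to its product bond order at the transition state, and N2-C9 has covered 42% of the way to its product bond order. As a single figure, on average the two forming bonds stand at 34% of their change in bond order. Along the path the bonds change in one stage. Where on the path does the saddle point stand? The blind forecast that the transition state would be early holds: this is an early transition state.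

How does charge move between the two molecules? In the calculation partner A has taken up 0.17 e of charge at the transition state. The frontier orbitals can be set beside that: the gap from the HOMO of partner A to the LUMO of partner B at B3LYP-D3(BJ)/def2-SVP, 7.7 eV, is larger than the gap from the HOMO of partner B to the LUMO of partner A at B3LYP-D3(BJ)/def2-SVP, 4.5 eV.

What remains is the height of the climb. Our convention for the energies: barriers are counted from the separated molecules; unless something else is named they are given in electronic energy, in the gas phase, at ωB97M-V/def2-TZVP//B3LYP-D3(BJ)/def2-SVP. The ring closure comes with a reaction energy in electronic energy between the separate, relaxed molecules of the two sides at ωB97M-V/def2-TZVP//B3LYP-D3(BJ)/def2-SVP in the gas phase that comes to -35.6 kcal/mol. For the saddle point the calculation gives a 13.7 kcal/mol barrier in electronic energy above the separated molecules at ωB97M-V/def2-TZVP//B3LYP-D3(BJ)/def2-SVP in the gas phase. As to the height, the blind forecast of 17.0 kcal/mol for the barrier in electronic energy above the separated molecules at ωB97M-V/def2-TZVP//B3LYP-D3(BJ)/def2-SVP in the gas phase came out 3.3 kcal/mol too high.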